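Let me begin with what the two paths share. The same two molecules go in, and I write them with their labels: the dipole `FC(F)[C:3]#[N+:9][S-:7]` and its partner `C[C:5](C)=[N:1]C(F)(F)F`.

I read the dipole off the drawing. C3 carries the difluoromethyl group and is triple-bonded to N9. N9 carries the positive charge and is bonded to S7, and S7 carries the negative charge. Now the partner. C5 carries two methyl groups and is double-bonded to N1. N1 carries the trifluoromethyl group.

So the dipole has two ends, C3 and S7, and the partner has two ends, C5 and N1. Each end of the dipole has to find an end of the partner. Two bonds form. Whichever way they form, C3-N9 drops to a double bond and the partner's double bond drops to a single bond. The product each time is a five-membered ring holding the sulfur, both nitrogens and two carbons.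

That is the shared part. The fork is one question: which end goes to which end? C3 can bond to C5 and leave S7 to N1, or C3 can bond to N1 and leave S7 to C5.

I take the way that joins C3 to C5. The carbon to dipole carbon path: this way round is one of two ways in which these two partners could add; calculation alone does not settle which way such partners take in an experiment. As drawn, it runs `FC(F)[C:3]#[N+:9][S-:7].C[C:5](C)=[N:1]C(F)(F)F>>C[C:5]1(C)[C:3](C(F)F)=[N:9][S:7][N:1]1C(F)(F)F`. Its new bonds are C3-C5 and S7-N1. Around the product ring I walk C5, C3, N9, S7, N1.

The other way is the carbon to dipole sulfur path, drawn as `FC(F)[C:3]#[N+:9][S-:7].C[C:5](C)=[N:1]C(F)(F)F>>C[C:5]1(C)[S:7][N:9]=[C:3](C(F)F)[N:1]1C(F)(F)F`. Its new bonds are C3-N1 and S7-C5. Around this product ring I walk C5, S7, N9, C3, N1.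

Three things are open. How far have the new bonds come at each transition state? How high is each barrier? What do the two reaction energies come to?

I go back to the carbon to dipole carbon path. Bond orders are Wiberg bond orders in the IAO basis, at B3LYP-D3(BJ)/def2-SVP. Its saddle point shows lengths of 2.11 Å for C3-C5 and 2.57 Å for S7-N1 at the transition state of the carbon to dipole carbon path. In bond order, C3-C5 has made 38% of its change in bond order, and S7-N1 has made 28% of its change in bond order.

Now I cross to the carbon to dipole sulfur path. Its saddle point shows lengths of 2.02 Å for C3-N1 and 2.84 Å for S7-C5 at the transition state of the carbon to dipole sulfur path. In bond order, C3-N1 has made 31% of its change in bond order, and S7-C5 has made 24% of its change in bond order.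

Where do these two saddle points stand along their paths? The transition state is early in both paths.

Next comes the energy question, and I fix the terms before I touch it. Read every energy as electronic energy at ωB97M-V/def2-TZVP on geometries from B3LYP-D3(BJ)/def2-SVP in the gas phase unless the sentence names something else, and every barrier as measured from the separated molecules. The two molecules are the same on both paths, and I set the two barriers side by side. Going from the carbon to dipole sulfur path to the carbon to dipole carbon path raises the barrier in electronic energy above the separated molecules at ωB97M-V/def2-TZVP//B3LYP-D3(BJ)/def2-SVP in the gas phase by 10.1 kcal/mol, from 3.1 kcal/mol to 13.2 kcal/mol. The carbon to dipole sulfur path is favoured over the carbon to dipole carbon path, of the paths computed.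

Now the products, the two five-membered rings from the fork. The reaction energy in electronic energy between the separate, relaxed molecules of the two sides at ωB97M-V/def2-TZVP//B3LYP-D3(BJ)/def2-SVP in the gas phase on the carbon to dipole sulfur path, -47.5 kcal/mol, is lower than that on the carbon to dipole carbon path, -41.5 kcal/mol.

One last pair of barriers remains, taken on the same two saddle points. The barrier in electronic energy above the separated molecules at B3LYP-D3(BJ)/def2-SVP in the gas phase on the carbon to dipole sulfur path, -2.5 kcal/mol, is lower than that on the carbon to dipole carbon path, 6.9 kcal/mol.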